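The groups at the reacting atoms can be read straight off the drawn reaction: `COC/[CH:3]=[CH:8]/[CH2:6][B:4](OC)OC>>COC[C@H:3]([CH:8]=[CH2:6])[B:4](OC)OC`. On the left, C3 and C8 are joined by a double bond, drawn trans, and each of the two carries one hydrogen. C3 also carries a methoxymethyl group, a methylene carbon whose oxygen bears a methyl group. C8 carries C6, a methylene carbon with two hydrogens, and C6 carries the boron atom, B4. B4 bears two methoxy groups.

As drawn, from left to right, this step is a 1,3-borotropic shift of an allylboron compound.

What stands on the right? The atoms are the same, joined in a new order. B4 now sits on C3 and still bears its two methoxy groups. C3 has four different neighbours: a hydrogen, the methoxymethyl group, B4 and C8. It is drawn as a stereocentre, with one configuration given. C8 and C6 now make up a vinyl group, and C6 is a terminal methylene.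

Which bonds form and which break? One bond forms, the new bond B4-C3, and one breaks, B4-C6. Boron therefore changes carbon, moving from one end of the three-carbon chain C3, C8, C6 to the other.

What happens to the carbon-carbon bonds of that chain? Neither of them breaks, but their orders trade places. C6-C8 rises to a double bond, and C8-C3 drops to a single bond. C8, the middle atom of the chain, stays bonded to both of its carbon neighbours on each side of the arrow.

Does any hydrogen move? None does. C3 and C8 each have one hydrogen on both sides of the arrow, and C6 has two on both sides.

What differs between the two carbons at the ends of the chain? The carbon that gives up boron, C6, bears hydrogens and C8 alone. The carbon that takes boron up, C3, bears the methoxymethyl group, whose oxygen stands one carbon away from C3. That ether oxygen and the two methoxy groups on B4 keep all their bonds from left to right.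

Energies are electronic, at B3LYP-D3(BJ)/def2-SVP in the gas phase, counted from the minimum at the reactant end of the path; how far a bond has come means the share made of its change in Wiberg bond order between the path's two ends. 40.3 kcal/mol up to the saddle point, +2.6 kcal/mol from end to end of the path. The saddle point has B4-C3 at 1.86 Å (bond order 0.50) and B4-C6 at 1.90 Å (bond order 0.51). At the saddle point the two forming and breaking bonds have come 50% of their way on the mean; its class, 135 steps computed alike, has a median of 54%, with eight of ten from 49% to 59%: this step lies at the lower edge of that span, within a point of its end. Up to a reaction energy of +4.5 kcal/mol, their median, these steps make up the less uphill half, with saddle points at a median of 52%; the other half at 54%: 2 points apart, the less uphill half the less far along, but step by step the tie is weak (a correlation of +0.49 between reaction energy and progress; under +0.50): in this class the two halves do not part clearly; this step is of the less uphill half. Three classes computed alike, in the order of their median reaction energies, each with that median and with the median of how far the bonds have come at its saddle points: an addition of a singlet carbene to an alkyne (a cyclopropene forms), 112 steps: -65.7 kcal/mol, 25%; a four-electron ring opening of a 2H-oxete, 216 steps: -27.6 kcal/mol, 48%; this step's class, 135 steps: +4.5 kcal/mol, 54%. On a next step of this step's class allow for 5 points to either side of the class's median: eight of ten or more of its steps lie within that.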